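How high is the barrier of the step `F[C:6]([CH:8]=[C:3]=[O:9])=[O:1].C[C:4](C(F)(F)F)=[O:2]>>C[C@:4]1(C(F)(F)F)[O:1][C:6](F)=[CH:8][C:3](=[O:9])[O:2]1`, and what do its transition state and its forming bonds look like?

The forecaster thought at once of the ketene carbon C3, which the fluorine on C6 and the attached carbonyl should make strongly electrophilic. Attack by O2 at C3 should be favoured electronically, but the same groups should draw density from O1 and weaken it as a nucleophile. On the ketone side, the trifluoromethyl group was expected to make C4 an excellent electrophile and to depress the basicity of O2. The forecaster judged that these opposing pushes would leave a barrier somewhat above that of an aldehyde partner. For the geometry, the forecaster reasoned that the attack of O2 on C3 would be the leading interaction and that C3-O2 would be the shorter forming bond. The forecaster argued that O1-C4 should be the longer bond because O1 would be weakened as a donor. Ring formation and loss of the ketene cumulene should argue for an early transition state. The forecaster judged that the partial bond formation on one side would weigh against this and concluded that the position would be central.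

The step drawn here, read from left to right, is a [4+2] cycloaddition of an alpha-oxoketene with a carbonyl compound to a 1,3-dioxin-4-one.

Partner A is `[O:9]=[C:3]=[CH:8][C:6](=[O:1])F`, which bears O1, C3, C6, C8 and O9, and partner B is `C[C:4](=[O:2])C(F)(F)F`, which bears O2 and C4. The drawn product `C[C@@:4]1(C(F)(F)F)[O:2][C:3](=[O:9])[CH:8]=[C:6](F)[O:1]1` has a six-membered ring. Two bonds form, O1-C4 and C3-O2. In the drawing, C6-C8 rises to a double bond, while O1-C6, C8-C3 and C4-O2 each drop to a single bond. The path has a single stage.

Now the energies. For all of them, barriers are counted from the separated molecules; unless something else is named they are given in electronic energy with zero-point energy, in the gas phase, at ωB97M-V/def2-TZVP//B3LYP-D3(BJ)/def2-SVP. The calculation gives the step a -12.3 kcal/mol reaction energy in electronic energy with zero-point energy between the separate, relaxed molecules of the two sides at ωB97M-V/def2-TZVP//B3LYP-D3(BJ)/def2-SVP in the gas phase. For the climb to the transition state, the computed figure is an 8.2 kcal/mol barrier in electronic energy with zero-point energy above the separated molecules at ωB97M-V/def2-TZVP//B3LYP-D3(BJ)/def2-SVP in the gas phase. The blind forecast of 13.0 kcal/mol for the barrier in electronic energy with zero-point energy above the separated molecules at ωB97M-V/def2-TZVP//B3LYP-D3(BJ)/def2-SVP in the gas phase lies 4.8 kcal/mol over the calculated value.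

What does that climb consist of? In the distorted pair, the electronic distortion energy of partner B at B3LYP-D3(BJ)/def2-SVP in the gas phase, 8.6 kcal/mol, is smaller than that of partner A, 19.4 kcal/mol. Against these two costs stands an electronic interaction energy of -27.7 kcal/mol between the two distorted partners at the transition state at B3LYP-D3(BJ)/def2-SVP in the gas phase. Turning to the frontier orbitals, the calculation places the HOMO of partner A at -7.9 eV at B3LYP-D3(BJ)/def2-SVP and the HOMO of partner B at -7.9 eV at B3LYP-D3(BJ)/def2-SVP. The empty orbitals appear as the LUMO of partner A at -2.3 eV at B3LYP-D3(BJ)/def2-SVP and the LUMO of partner B at -1.7 eV at B3LYP-D3(BJ)/def2-SVP. Between the two pairings, the gap from the HOMO of partner A to the LUMO of partner B at B3LYP-D3(BJ)/def2-SVP, 6.2 eV, is larger than the gap from the HOMO of partner B to the LUMO of partner A at B3LYP-D3(BJ)/def2-SVP, 5.6 eV.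

The next question concerns the forming bonds themselves. The optimised saddle point has O1-C4 measuring 1.98 Å at the transition state. The forecast of 2.25 Å for O1-C4 is 0.27 Å longer than the calculated value. The same structure also has C3-O2 measuring 1.85 Å. The forecast of 1.90 Å for C3-O2 is 0.05 Å longer than the calculated value and counts as a hit. Set side by side, C3-O2 at the transition state, 1.85 Å, is shorter than O1-C4, 1.98 Å. At the other end of the path stand O1-C4 measuring 1.44 Å at the product end of the path and C3-O2 measuring 1.40 Å.

To compare the bonds in electronic terms, by bond order is meant the Wiberg bond order in the IAO basis, by charge the IAO charge, at B3LYP-D3(BJ)/def2-SVP. How far have they come? Here the bond order of C3-O2 at the transition state, 0.37, is larger than that of O1-C4, 0.29. Counted as progress, O1-C4 has covered 32% of the way to its product bond order at the transition state. Likewise, C3-O2 has covered 39% of the way to its product bond order. Across the pair, the two forming bonds have made 36% of their change in bond order on average, and the calculation assigns the structure a synchronicity of 0.90 at the transition state. Among the remaining bonds of partner A, the saddle point has a bond order of 1.29 for C6-C8 at the transition state, a bond order of 1.53 for O1-C6 and a bond order of 1.35 for C8-C3. The list goes on with a bond order of 2.03 for O9-C3, and the carbonyl of partner B stands at a bond order of 1.52 for C4-O2. As for the position of the saddle point along the path, the blind forecast that the transition state would be central does not hold: the transition state is early.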